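The bonds that have to break in `CC(C)C[C:2]1=[CH:5][C@H:8](C)[N:1]=[N:9][CH2:7]1>>CC(C)C[C:2](/[CH:5]=[CH:8]/C)=[CH2:7].[N:1]#[N:9]` are C8-N1 and C7-N9. No new bond has to form between atoms that start unbonded. Every other change sits on a bond already drawn: C8-C5 rises to a double bond, C2-C7 rises to a double bond, C5-C2 drops to a single bond, and N9-N1 rises to a triple bond.

The step drawn here, read from left to right, is a retro-Diels-Alder loss of dinitrogen from a 3,6-dihydropyridazine to a diene.

Reading the left side, `CC(C)C[C:2]1=[CH:5][C@H:8](C)[N:1]=[N:9][CH2:7]1` is a six-membered ring with two nitrogens side by side. Going round it: N1 is double-bonded to N9, N9 is joined to C7, C7 to C2, C2 is double-bonded to C5, C5 is joined to C8, and C8 is joined back to N1. C2 carries the isobutyl group and C8 carries the methyl group. The two carbons bonded to nitrogen differ as drawn: C8 bears the methyl group and one hydrogen, C7 two hydrogens.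

On the right stand `[CH2:7]=[C:2](/[CH:5]=[CH:8]/C)CC(C)C` and `[N:1]#[N:9]`. With C8-N1 and C7-N9 cut, the ring is open: C7, C2, C5 and C8 stay in one chain, and the two nitrogens leave as one molecule. Bookkeeping for the multiple bonds: the left side has one carbon-carbon double bond, between C2 and C5, and one nitrogen-nitrogen double bond; the right side has two carbon-carbon double bonds, at C2-C7 and C8-C5, and a nitrogen-nitrogen triple bond. No hydrogen moves: C7 keeps two, C5 and C8 keep one each. The isobutyl group and the methyl group take no part in the bond changes as drawn.

Three things are open. Where along the path does the transition state lie? How high is it? And do C8-N1 and C7-N9 change together, or one after the other?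

Two conventions to keep straight when I reread this. What follows is electronic energy at B3LYP-D3(BJ)/def2-SVP in the gas phase wherever nothing else is named, with each barrier counted from the minimum at the reactant end of the path. By bond order is meant the Wiberg bond order in the IAO basis.

The thing to watch in the molecule is the pair of ring bonds to nitrogen, with their lengths and bond orders: at 3% of the stretch of the path in which the bonds change the electronic energy at B3LYP-D3(BJ)/def2-SVP in the gas phase is 2.9 kcal/mol above the minimum at the reactant end of the path, with C8-N1 at 1.61 Å (bond order 0.85), C7-N9 at 1.57 Å (0.89).

Next, locate the saddle point on the same stretch. The transition state lies at 28% of the stretch of the path in which the bonds change. Judged by how far the bond changes have come, the transition state is early.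

How high does that saddle point stand? The climb comes out as a 9.3 kcal/mol barrier in electronic energy above the minimum at the reactant end of the path at B3LYP-D3(BJ)/def2-SVP in the gas phase. Next to that number I keep a 12.8 kcal/mol barrier in electronic energy above the minimum at the reactant end of the path at ωB97M-V/def2-TZVP//B3LYP-D3(BJ)/def2-SVP in the gas phase.

Now the pair of ring bonds to nitrogen at the saddle point itself: at 28% of the stretch of the path in which the bonds change the electronic energy at B3LYP-D3(BJ)/def2-SVP in the gas phase is 9.3 kcal/mol above the minimum at the reactant end of the path, with C8-N1 at 1.85 Å (bond order 0.56), C7-N9 at 1.81 Å (0.61).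

At 28% of that stretch the path is not yet at its end: the energy there lies 40.7 kcal/mol above the minimum at the product end of the path. For the whole step the calculation gives a reaction energy of -31.4 kcal/mol in electronic energy between the minima at the two ends of the path at B3LYP-D3(BJ)/def2-SVP in the gas phase.

Do C8-N1 and C7-N9 change together, or one after the other? At the transition state, C8-N1 and C7-N9 are about equally far along. For the midpoints of the two changes, C8-N1 is half changed at 34% of the stretch of the path in which the bonds change, and C7-N9 is half changed at 36% of that stretch. Along the path the bonds change in one stage, and for this pair of bonds, along the path C8-N1 and C7-N9 change together.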